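Which groups sit at the reacting atoms? The nitrone `C/[CH:8]=[N+:4](/C)[O-:2]` carries a methyl group on C8 and another on N4, and O2 bears the formal negative charge. Its partner is a cyclopentene, either `FC(F)(F)[C:7]1=[CH:3]CCC1` or `O=[N+]([O-])[C:7]1=[CH:3]CCC1`. In both partners the double bond joins C3, which carries a hydrogen, to C7, which carries the group that varies. The trifluoromethyl group and the nitro group therefore sit directly on an atom that gains a bond, and everything else stays the same.

Which bonds change? The drawn reactions are `C/[CH:8]=[N+:4](/C)[O-:2].FC(F)(F)[C:7]1=[CH:3]CCC1>>C[C@@H:8]1[N:4](C)[O:2][C@:7]2(C(F)(F)F)CCC[C@H:3]12` and `C/[CH:8]=[N+:4](/C)[O-:2].O=[N+]([O-])[C:7]1=[CH:3]CCC1>>C[C@@H:8]1[N:4](C)[O:2][C@:7]2([N+](=O)[O-])CCC[C@H:3]12`. C8-C3 forms and O2-C7 forms in the same step. C3-C7 drops to a single bond, and C8-N4 drops to a single bond.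

What should the change of group do to the barrier? The forecaster reasoned that the strongly conjugating nitro group would lower the unoccupied orbital of the double bond considerably. The trifluoromethyl group was thought to withdraw only inductively and to lower that orbital much less. The forecaster expected the nitro member to have the lower barrier, and the forecaster also guessed the size of the gap.

The setting, unless another is named: electronic energy, ωB97M-V/def2-TZVP//B3LYP-D3(BJ)/def2-SVP, the gas phase, with a barrier measured from the separated molecules. As for the order of the two members, the blind forecast that the nitro member would have the lower barrier holds: the barrier in electronic energy above the separated molecules at ωB97M-V/def2-TZVP//B3LYP-D3(BJ)/def2-SVP in the gas phase for the trifluoromethyl member, 16.8 kcal/mol, is higher than that for the nitro member, 12.6 kcal/mol. The blind forecast of 4.0 kcal/mol for the gap by which the nitro member would lie below the other, both barriers taken in electronic energy above the separated molecules at ωB97M-V/def2-TZVP//B3LYP-D3(BJ)/def2-SVP in the gas phase, came out 0.2 kcal/mol too small, which counts as a hit. From one member to the other, the barrier in electronic energy above the separated molecules at ωB97M-V/def2-TZVP//B3LYP-D3(BJ)/def2-SVP in the gas phase of the trifluoromethyl member lies 4.2 kcal/mol above that of the nitro member.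

How far has the bond at the changed carbon come at the transition state? Bond orders are Wiberg bond orders in the IAO basis and charges are IAO charges, at B3LYP-D3(BJ)/def2-SVP. The group stands on C7, the atom where O2-C7 forms. Here the share of its change in bond order that O2-C7 has made at the transition state of the trifluoromethyl member, 34%, is larger than that at the transition state of the nitro member, 27%.

And the bond at the neighbouring carbon? For C8-C3, the share of its change in bond order that C8-C3 has made at the transition state of the trifluoromethyl member, 41%, is smaller than that at the transition state of the nitro member, 47%. Within the nitro member, C8-C3 is further along than O2-C7 at the transition state of the nitro member.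

Where does each transition state stand on the path? The transition state is early in both members.

What charge sits on the reacting atoms? Starting at the carbon with the group, the charge on C7 at the transition state of the nitro member, 0.08 e, is more positive than that at the transition state of the trifluoromethyl member, 0.00 e. Moving across the double bond, the charge on C3 at the transition state of the nitro member, -0.15 e, is more positive than that at the transition state of the trifluoromethyl member, -0.18 e. At the nitrone carbon, the charge on C8 at the transition state of the nitro member, -0.03 e, and that at the transition state of the trifluoromethyl member, -0.03 e, are about the same. The nitrone oxygen carries -0.40 e on O2 at the transition state of the nitro member, set beside -0.42 e on O2 at the transition state of the trifluoromethyl member.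

Where does the step end? The reaction energy in electronic energy between the separate, relaxed molecules of the two sides at ωB97M-V/def2-TZVP//B3LYP-D3(BJ)/def2-SVP in the gas phase for the nitro member, -36.9 kcal/mol, and that for the trifluoromethyl member, -36.0 kcal/mol, are about the same.

How do the two barriers stand at the level of the geometries? The barrier in electronic energy above the separated molecules at B3LYP-D3(BJ)/def2-SVP in the gas phase for the nitro member, 4.6 kcal/mol, is lower than that for the trifluoromethyl member, 9.5 kcal/mol.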